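The step is drawn as `CCC(=O)[N-:5][N+:9](C)=[CH2:3].CS[C:6]#[C:1]C>>CCC(=O)[N:5]1[N:9](C)[CH2:3][C:1](C)=[C:6]1SC`.

As drawn, from left to right, this step is a 1,3-dipolar cycloaddition of an azomethine imine to an alkyne.

Which groups sit on the reacting atoms? In `CCC(=O)[N-:5][N+:9](C)=[CH2:3]`, N5 bears a propanoyl group and the formal negative charge, and it is bonded to N9, which bears a methyl group and the formal positive charge. N9 is double-bonded to C3, a methylene end. In `CS[C:6]#[C:1]C`, the two carbons of the triple bond each carry one group: C6 a methylthio group, C1 a methyl group.

Which bonds are new on the product side? C3-C1 forms, joining the methylene end to the alkyne carbon that bears the methyl group. N5-C6 forms, joining the nitrogen that bears the propanoyl group to the alkyne carbon that bears the methylthio group.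

What becomes of the multiple bonds at these atoms? C3-N9 drops to a single bond, and C1-C6 drops from a triple to a double bond. Both formal charges are gone on the product side, where N5 and N9 are neutral.

What stands on the right of the arrow? The product `CCC(=O)N1C(SC)=C(C)CN1C` is one molecule. Its ring has five members, two nitrogens and three carbons.

The class is one in which two molecules become one; each reaction energy is the difference between the separate, relaxed molecules of the two sides: what the product side has, less what the reactant side has; geometries, harmonic frequencies and energies are all computed at B3LYP-D3(BJ)/def2-SVP in the gas phase; each species counts as an ideal gas at 1 atm, 298.15 K. The correction of this step is +20.0 kcal/mol: its reaction energy is -62.3 kcal/mol in electronic energy and -42.3 kcal/mol in free energy. The entropy term alone comes to +17.3 kcal/mol: the product is one molecule where two moved and turned freely, and that motion is now vibration; the remaining +2.7 kcal/mol of the correction comes from zero-point energy and thermal enthalpy.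

Class aside, over 22,021 computed steps in which two molecules become one, none larger than 28 non-hydrogen atoms, the median correction is +18.1 kcal/mol, four in five from +16.1 kcal/mol to +19.7 kcal/mol; where no class is known, add 18.1 kcal/mol to the electronic reaction energy and keep a margin of 2.0 kcal/mol. That margin comes from the classes counted, most of them cycloadditions, and does not hold for every class: many steps that join two molecules add only about 15 kcal/mol. Among 137 counted steps of this class the median correction is +18.1 kcal/mol; +16.6 kcal/mol to +19.4 kcal/mol holds four in five; this step's own correction lies over that range. The finer rule puts the reaction energy in free energy of a further step of the class at its electronic reaction energy plus 18.1 kcal/mol, margin 1.5 kcal/mol, as far as that range reaches from the median; such a margin covers the correction alone and says nothing of how accurate either reaction energy is.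

For this step the count of molecules alone leads to -44.2 kcal/mol, the calculation to -42.3 kcal/mol: a gap of 1.9 kcal/mol, inside the count's margin of 2.0 kcal/mol. By the class's median, -62.3 kcal/mol plus 18.1 kcal/mol, the estimate for this step is -44.2 kcal/mol: a gap of 1.9 kcal/mol to the computed -42.3 kcal/mol, outside the class's margin of 1.5 kcal/mol; of the two rules neither lands nearer.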